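The forecaster could see the drawing, the bonds that change in it, the level of theory and the medium, and it could see no number from the calculation. The reaction as drawn is `c1ccc([N-:6][N+:9]#[CH:5])cc1.CC[C:3]#[CH:4]>>CC[c:3]1[n:6](-c2ccccc2)[n:9][cH:5][cH:4]1`. The step drawn here, read from left to right, is a 1,3-dipolar cycloaddition of a nitrile imine to an alkyne. Partner A is `[CH:5]#[N+:9][N-:6]c1ccccc1`, which bears C5, N6 and N9, and partner B is `[CH:4]#[C:3]CC`, which bears C3 and C4.

What can anyone read off the drawing? N6 carries the phenyl group, N9 stands between N6 and C5, and C5 carries one hydrogen. C3 carries the ethyl group and C4 carries one hydrogen. The new bond C5-C4 forms, the new bond N6-C3 forms, and so a five-membered ring closes.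

What could be reasoned from that alone? The forecaster reasoned that a nitrile imine should have a small frontier-orbital gap toward an alkyne. It reasoned that the unsubstituted dipole carbon and the small alkyl alkyne should put little in the way of the approach. The forecaster guessed a single figure for the free-energy climb from the complex of the two partners.

The forecaster reasoned that C5 would carry the larger coefficient in the relevant orbital and would pair with the unsubstituted C4. It expected that bond to lead. It expected N6 to trail because the phenyl group would delocalize its charge and because N6 would have to reach the substituted C3. The forecaster guessed a distance for each forming bond at the transition state and expected the N6-C3 distance to be the longer. The forecaster reasoned that both distances would stay well above those of the finished bonds and that the partners would be only mildly bent. It concluded that the transition state should lie early on the path.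

Before any height means anything, its terms must be fixed: what follows is free energy (low modes after Grimme, 1 atm) at ωB97M-V/def2-TZVP on geometries from B3LYP-D3(BJ)/def2-SVP in the gas phase, with each barrier counted from the complex of the two partners, wherever nothing else is named. How high, then, is the climb? The calculation arrives at a barrier of 13.9 kcal/mol in free energy (low modes after Grimme, 1 atm) above the complex of the two partners at ωB97M-V/def2-TZVP//B3LYP-D3(BJ)/def2-SVP in the gas phase. The blind forecast of 16.0 kcal/mol for the barrier in free energy (low modes after Grimme, 1 atm) above the complex of the two partners at ωB97M-V/def2-TZVP//B3LYP-D3(BJ)/def2-SVP in the gas phase lies 2.1 kcal/mol over the calculated value.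

What does the whole step amount to in energy? The computed path ends with a reaction energy that comes to -96.1 kcal/mol in free energy (low modes after Grimme, 1 atm) between the minima at the two ends of the path at ωB97M-V/def2-TZVP//B3LYP-D3(BJ)/def2-SVP in the gas phase.

What does the shape of the saddle point cost each partner? The electronic distortion energy of partner A at B3LYP-D3(BJ)/def2-SVP in the gas phase, 9.4 kcal/mol, is larger than that of partner B, 4.6 kcal/mol. Set against that stands an electronic interaction energy of -9.6 kcal/mol between the two distorted partners at the transition state at B3LYP-D3(BJ)/def2-SVP in the gas phase. Which frontier pairing is the closer one? The gap from the HOMO of partner B to the LUMO of partner A at B3LYP-D3(BJ)/def2-SVP, 5.8 eV, is smaller than the gap from the HOMO of partner A to the LUMO of partner B at B3LYP-D3(BJ)/def2-SVP, 6.9 eV.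

Where do the forming bonds stand at the saddle point? The optimised structure has a C5-C4 distance of 2.28 Å at the transition state. The forecast of 2.20 Å for C5-C4 is 0.08 Å shorter than the calculated value and counts as a hit. The other forming bond shows an N6-C3 distance of 2.59 Å. The forecast of 2.50 Å for N6-C3 is 0.09 Å shorter than the calculated value and counts as a hit. For scale, the calculation has a C5-C4 distance of 1.42 Å at the product end of the path and an N6-C3 distance of 1.38 Å.

What motion carries the structure across? The saddle point has a single imaginary frequency of 378i cm-1. C5-C4 makes up 86% of the stretching of the two forming bonds in the imaginary mode, and N6-C3 makes up 14% of the stretching of the two forming bonds in the imaginary mode.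

A distance leaves open how much bonding is present, and that question needs a further measure. The bond orders are of Wiberg's kind, in the IAO basis and the charges are IAO charges, at B3LYP-D3(BJ)/def2-SVP. The forming bonds show a bond order of 0.24 for C5-C4 at the transition state and a bond order of 0.14 for N6-C3. The bonds already present in the partners carry a bond order of 1.42 for N9-N6, a bond order of 2.14 for C5-N9 and a bond order of 2.64 for C4-C3.

How much of the way to the product does that represent? C5-C4 has covered 18% of the way to its product bond order, and N6-C3 has covered 11% of the way to its product bond order. The two forming bonds have made 15% of their change in bond order on average. One further measure of the pair is a synchronicity of 0.78 at the transition state.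

What, then, is the look of this saddle point? The blind forecast that the transition state would be early holds: this is an early transition state.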